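The bonds that have to change, named by their labels in `N#Cc1ccc([C@@:5]2(c3ccccc3)[CH2:1][C:4](=O)[O:8]2)cc1>>N#Cc1ccc([C:5](c2ccccc2)=[O:8])cc1.O=[C:4]=[CH2:1]`, are four: C1-C5 and O8-C4 break, and C1-C4 and C5-O8 each rise to a double bond. On the left of the arrow stands `N#Cc1ccc([C@@]2(c3ccccc3)CC(=O)O2)cc1`, and its ring has four members. On the right stand the ketone `N#Cc1ccc(C(=O)c2ccccc2)cc1` and ketene, `C=C=O`.

As drawn, from left to right, this step is a [2+2] cycloreversion of a beta-lactone to a ketene and a carbonyl compound.

Going round the ring of the reactant, the atoms run C5, C1, C4, O8, and O8 closes back onto C5. The two breaking bonds, C1-C5 and O8-C4, share no atom; they stand opposite each other in that ring. The other two ring bonds, C1-C4 and C5-O8, also share no atom, and each joins a pair of atoms that are already bonded in the reactant. Breaking the ring therefore leaves two separate molecules: one is built on C5 and O8, the other on C1 and C4.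

The four atoms bear quite different groups. C5 is the fully substituted ring carbon: beside C1 and O8 it carries a phenyl group and a second aryl group, whose cyano group stands para to the point of attachment. Both aryl groups stay on C5, which ends as the carbonyl carbon of the ketone, with O8 as its oxygen. C5 is drawn with a defined configuration; in the ketone it has three neighbours, so that configuration is gone. C1 is a methylene carbon, with two hydrogens as its only substituents, and it keeps both of them in ketene. C4 is the carbonyl carbon of the lactone, and its oxygen outside the ring stays on it, so that C4 ends as the central carbon of ketene. O8 is the ring oxygen, joined to C4 and C5 in the reactant and to C5 alone in the ketone.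

A path was followed from the saddle point of this step down to both of its ends.

At B3LYP-D3(BJ)/def2-SVP in the gas phase: electronic energies, counted from the minimum at the reactant end of the path; a bond's progress is the share made of its change in Wiberg bond order between the path's two ends. 41.9 kcal/mol up to the saddle point, +18.3 kcal/mol from end to end of the path. At the saddle point C1-C5 measures 2.44 Å (bond order 0.30) and O8-C4 measures 1.52 Å (bond order 0.72). 50%: so far, on the mean, the two breaking bonds have come at the saddle point; over 143 steps of the class, computed alike, the median is 62%, and the middle eight tenths run from 55% to 68%: this step lies under the lower end of that span. Of these steps the half with a reaction energy of +25.4 kcal/mol or under has its saddle points at a median of 57%, the other half at 65%: in this class the bonds have come less far at the saddle points of the less uphill steps; this step is of the less uphill half. Three classes computed alike, in the order of their median reaction energies, each with that median and with the median of how far the bonds have come at its saddle points: an addition of a singlet carbene to an alkyne (a cyclopropene forms), 45 steps: -66.8 kcal/mol, 26%; a transfer of two hydrogens from formic acid to an imine, drawn as one step, 37 steps: -17.3 kcal/mol, 50%; this step's class, 143 steps: +25.4 kcal/mol, 62%. A next step of this step's class has 7 points to allow for around the class's median: eight of ten or more of its steps keep within that; less far the less uphill that next step is. With the geometries unchanged, a better level, ωB97M-V/def2-TZVP, gives this step a barrier of 51.4 kcal/mol.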